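`CC(=O)[N-:2][N+:8](C)=[CH2:1].CC(=O)O[CH:4]=[CH2:5]`

An acetyl group sits on N2, which bears the negative charge, and a methyl group sits on its neighbour N8, which bears the positive charge and is double-bonded to the methylene carbon C1: `CC(=O)[N-:2][N+:8](C)=[CH2:1]`. The other molecule has an acetoxy group on C4, with its oxygen bonded straight to that alkene carbon, and C5, the other alkene carbon, is a plain methylene: `CC(=O)O[CH:4]=[CH2:5]`. Drawn as one equation, with the product on the right: `CC(=O)[N-:2][N+:8](C)=[CH2:1].CC(=O)O[CH:4]=[CH2:5]>>CC(=O)O[C@@H:4]1[N:2](C(C)=O)[N:8](C)[CH2:1][CH2:5]1`. The step drawn here, read from left to right, is a 1,3-dipolar cycloaddition of an azomethine imine to an alkene. C1-C5 forms between the two methylene carbons, and N2-C4 forms between the nitrogen with the acetyl group and the carbon with the acetoxy group. C1-N8 drops to a single bond, and C5-C4 drops to a single bond. The product, `CC(=O)O[C@@H:4]1[N:2](C(C)=O)[N:8](C)[CH2:1][CH2:5]1`, has a five-membered ring made of N2, N8, C1, C5 and C4. C4 now carries two heteroatoms, the acetoxy oxygen and N2, along with one hydrogen and C5, and it is a stereocentre as drawn. N2 and N8 carry no formal charge in the product. No structure was relaxed in a solvent model: each such model acts on the gas-phase geometries as they are; the barriers told here are electronic energies, all at B3LYP-D3(BJ)/def2-SVP; every barrier is taken from the separated molecules. The transition state computed for this step is the endo one. This step's barrier stands at 6.0 kcal/mol in the gas phase and at 9.2 kcal/mol in a conductor-like polarizable continuum model of acetonitrile, a shift of +3.2 kcal/mol with the change of medium. In the class as counted, 221 steps, a median shift of +3.0 kcal/mol is found, and a span of +1.4 kcal/mol to +5.1 kcal/mol for eight of ten; this step is one of the counted; it lies within that span. When a further step of the class is taken up, to get the barrier in the conductor-like model of acetonitrile, add 3.0 kcal/mol to the one in the gas phase; the margin that goes with the estimate is 2.1 kcal/mol, the farthest that the span runs from its median; the margin is on the shift alone, not on how true the continuum model is; at 2.1 kcal/mol the margin is over half of the median's 3.0 kcal/mol: the rule says which way the barrier shifts rather than how far. Worked through for this step, 6.0 kcal/mol plus 3.0 kcal/mol equals 9.0 kcal/mol; the barrier computed in the conductor-like model of acetonitrile is 9.2 kcal/mol, and that leaves 0.2 kcal/mol, inside the margin; without the 3.0 kcal/mol of the rule the gap is 3.2 kcal/mol. With the geometries unchanged, a better level, ωB97M-V/def2-TZVP, gives this step a gas-phase barrier of 14.5 kcal/mol.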